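`FC(F)[CH2:5][OH:6].C[C:8](C)=[N:7]c1cccc(F)c1`

Start with what you can read off the drawing. C5 carries a difluoromethyl group, O6 and H5, and O6 carries H6. C8 carries two methyl groups and is doubly bonded to N7, and N7 carries a phenyl ring with a fluorine in the meta position. Here is the step as drawn: `FC(F)[CH2:5][OH:6].C[C:8](C)=[N:7]c1cccc(F)c1>>FC(F)[CH:5]=[O:6].C[CH:8](C)[NH:7]c1cccc(F)c1`. The step drawn here, read from left to right, is an uncatalysed transfer of two hydrogens from an alcohol to an imine.

Which bonds must change? H5-C8 and H6-N7 form, while H5-C5 and O6-H6 break. C5-O6 rises to a double bond and C8-N7 drops to a single bond.

What would a forecaster make of these groups? The forecaster reasoned that the difluoromethyl group next to C5 would make H5 a poor hydride, and that the fluorines would destabilise the aldehyde. The forecaster thought the two methyl groups on C8 and the aryl ring on N7 would make the imine a weak partner. It expected both partners to need a large distortion, which would push the barrier up. The forecaster expected H6 to move toward N7 first and then draw H5 across, so the path should run in two stages. It reasoned that H5-C5 would change before H5-C8. The forecaster concluded that a reluctant hydride and a destabilised aldehyde would make the transition state late.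

Now walk the path from the reactant end. The bond orders are of Wiberg's kind, in the IAO basis. Energies are given in electronic energy at B3LYP-D3(BJ)/def2-SVP in the gas phase and a barrier is counted from the complex of the two partners, unless something else is named. Look at H6 and the two atoms it moves between, O6 and N7. 25% of the way along the stretch of the path in which the bonds change, the electronic energy at B3LYP-D3(BJ)/def2-SVP in the gas phase lies 28.1 kcal/mol above the complex of the two partners; H5-C8 measures 1.69 Å (bond order 0.14), H6-N7 measures 1.23 Å (0.49), H5-C5 measures 1.15 Å (0.77), O6-H6 measures 1.29 Å (0.40).

Where does the transition state lie? The transition state comes at 38% of the stretch of the path in which the bonds change. How high is the climb? The calculation arrives at a barrier that comes to 38.3 kcal/mol in electronic energy above the complex of the two partners at ωB97M-V/def2-TZVP//B3LYP-D3(BJ)/def2-SVP in the gas phase. Right beside it stands a barrier that comes to 31.1 kcal/mol in electronic energy above the complex of the two partners at B3LYP-D3(BJ)/def2-SVP in the gas phase. The blind forecast of 38.0 kcal/mol for the barrier in electronic energy above the complex of the two partners at B3LYP-D3(BJ)/def2-SVP in the gas phase lies 6.9 kcal/mol over the calculated value.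

How far have the bonds come there? The blind forecast that the transition state would be late does not hold: judged by how far the bond changes have come at the transition state, 57% on average (under 40% early, over 60% late), the transition state is central; the per cent of the stretch says where it lies on the way, which is another measure.

Do the bonds change together or one after the other? Along the path O6-H6 and H6-N7 change together. The blind forecast that the path would run in two stages does not hold: along the path the bonds change in one stage. The forecast that H5-C5 would change before H5-C8 along the path stays open: the calculation does not settle it.

Turn now to H5 and its two neighbours, C5 and C8. 73% of the way along the stretch of the path in which the bonds change, the electronic energy at B3LYP-D3(BJ)/def2-SVP in the gas phase lies 20.8 kcal/mol above the complex of the two partners; H5-C8 measures 1.13 Å (bond order 0.79), H6-N7 measures 1.02 Å (0.85), H5-C5 measures 1.71 Å (0.12), O6-H6 measures 1.89 Å (0.04). The point at 73% of that stretch is not the path's end: its energy stands 7.3 kcal/mol above the minimum at the product end of the path. The step has a reaction energy of 13.5 kcal/mol in electronic energy between the minima at the two ends of the path at B3LYP-D3(BJ)/def2-SVP in the gas phase.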